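Let us start with what is drawn. The nitroso compound `C[N:1]=[O:9]` carries one methyl group on N1, and N1 is doubly bonded to O9. The amine `C[N:2](C)[CH3:6]` has three methyl groups on N2, and C6 is one of them. In the product `[CH3:6][O:9][N:1](C)[N:2](C)C` N1 is bonded to N2, and C6 sits on O9. So N2-N1 forms, C6-O9 forms and C6-N2 breaks, while N1-O9 drops to a single bond. The reacting atoms N2, N1, O9 and C6 form a ring of four atoms at the transition state.

What would one expect from the structures alone? The forecaster reasoned that the lone pair of N2 attacks N1 and that the methyl shift comes afterwards. It reasoned that positive charge on N2 and negative charge on O9 should prime the methyl group for transfer. The forecaster thought that such a charge-separated species could find no minimum of its own, so it expected one saddle point but a path in two stages. Within the shift, the forecaster argued that the charge on N2 would loosen C6-N2 while O9 is still distant, so C6-N2 should change before C6-O9. The forecaster judged that a tight four-centre arrangement with separated charge should put the transition state late. It expected a methyl group handed across so small a ring to be costly, and it committed to a barrier on those grounds.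

Now we walk the path from the reactant end. Two conventions go on the board. On energies, what follows is electronic energy at B3LYP-D3(BJ)/def2-SVP in the gas phase wherever nothing else is named, with each barrier counted from the complex of the two partners. On the bonds, charges are IAO charges and bond orders are Wiberg bond orders in the IAO basis.

We look near the start at the two nitrogen atoms and at where the methyl carbon stands: 24% into the stretch of the path in which the bonds change, the electronic energy at B3LYP-D3(BJ)/def2-SVP in the gas phase stands at 17.3 kcal/mol above the complex of the two partners; N2-N1 is 1.87 Å long (bond order 0.39), C6-O9 is 2.50 Å long (0.01), C6-N2 is 1.47 Å long (0.98).

Which bond moves at what point of the stretch? For the nitrogen pair, N2-N1 reaches half of its change at 33% of the stretch of the path in which the bonds change. The methyl carbon has two bonds to watch. C6-N2 reaches half of its change at 69% of that stretch, and C6-O9 reaches half of its change at 74% of that stretch. As for the sequence against the nitrogen-nitrogen bond, along the path C6-N2 lags behind N2-N1, and along the path C6-O9 lags behind N2-N1. On the two bonds of the methyl carbon, the blind forecast that C6-N2 would change before C6-O9 along the path stays open: the calculation does not settle it. The forecast that the path would run in two stages does not hold: along the path the bonds change in one stage.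

Where is the top? In the calculation the transition state comes at 71% of the stretch of the path in which the bonds change. Concerning its position, the blind forecast that the transition state would be late holds: judged by how far the bond changes have come, the transition state is late.

How high is it? The path's own level yields a barrier in electronic energy above the complex of the two partners at B3LYP-D3(BJ)/def2-SVP in the gas phase that comes to 70.3 kcal/mol. A single-point energy on the same geometry gives a barrier in electronic energy above the complex of the two partners at ωB97M-V/def2-TZVP//B3LYP-D3(BJ)/def2-SVP in the gas phase that comes to 71.0 kcal/mol. With the height on the board, the blind forecast of 38.0 kcal/mol for the barrier in electronic energy above the complex of the two partners at B3LYP-D3(BJ)/def2-SVP in the gas phase was 32.3 kcal/mol too low.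

Finally we go to the product end and look at the methyl carbon between N2 and O9: 97% into the stretch of the path in which the bonds change, the electronic energy at B3LYP-D3(BJ)/def2-SVP in the gas phase stands at 43.5 kcal/mol above the complex of the two partners; N2-N1 is 1.39 Å long (bond order 1.02), C6-O9 is 1.75 Å long (0.85), C6-N2 is 2.28 Å long (0.08).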